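`CCC[C:9]#[N+:8][S-:3].C[C:1]#[C:2]C(F)F`

A propyl group sits on C9 of the nitrile sulfide, a methyl group on C1 and a difluoromethyl group on C2 of the alkyne: `CCC[C:9]#[N+:8][S-:3].C[C:1]#[C:2]C(F)F>>CCC[c:9]1[n:8][s:3][c:2](C(F)F)[c:1]1C`. As drawn, N8 stands between C9 and S3, with a formal positive charge on N8 and a formal negative charge on S3. The step drawn here, read from left to right, is a 1,3-dipolar cycloaddition of a nitrile sulfide to an alkyne. Let us read the labels on the product side. C9 is now joined to C1, and S3 to C2, so the carbon with the methyl group stands next to the carbon with the propyl group, and the carbon with the difluoromethyl group stands next to sulfur. Two bonds form, C9-C1 and S3-C2, and the product has a five-membered ring of C9, N8, S3, C2 and C1.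

We take the saddle point and the minima on both sides as optimised at B3LYP-D3(BJ)/def2-SVP, and every other level on our board is a single point on those geometries. Two questions stand open. How high is the barrier at the geometry's own level? And how far does that number differ from level to level?

What follows is electronic energy at B3LYP-D3(BJ)/def2-SVP in the gas phase wherever nothing else is named, with each barrier counted from the complex of the two partners. For this step, the calculation gives a barrier of 17.7 kcal/mol in electronic energy above the complex of the two partners at B3LYP-D3(BJ)/def2-SVP in the gas phase. The whole step carries a -68.6 kcal/mol reaction energy in electronic energy between the minima at the two ends of the path at B3LYP-D3(BJ)/def2-SVP in the gas phase.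

Now the single points on those geometries, one level after another. We begin with the two levels on the board that share one basis set. The first of them gives the step a barrier of 20.8 kcal/mol in electronic energy above the complex of the two partners at B3LYP/6-31G(d)//B3LYP-D3(BJ)/def2-SVP in the gas phase. From end to end we write down a -65.2 kcal/mol reaction energy in electronic energy between the minima at the two ends of the path at B3LYP/6-31G(d)//B3LYP-D3(BJ)/def2-SVP in the gas phase. In electronic energy in the gas phase, the change from B3LYP-D3(BJ)/def2-SVP to B3LYP/6-31G(d)//B3LYP-D3(BJ)/def2-SVP raises the barrier, counted from the complex of the two partners, by 3.1 kcal/mol.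

Its neighbour on the board gives the step a barrier of 18.0 kcal/mol in electronic energy above the complex of the two partners at B3LYP-D3(BJ)/6-31G(d)//B3LYP-D3(BJ)/def2-SVP in the gas phase. Beside it we note a -69.2 kcal/mol reaction energy in electronic energy between the minima at the two ends of the path at B3LYP-D3(BJ)/6-31G(d)//B3LYP-D3(BJ)/def2-SVP in the gas phase. In electronic energy in the gas phase, the change from B3LYP-D3(BJ)/def2-SVP to B3LYP-D3(BJ)/6-31G(d)//B3LYP-D3(BJ)/def2-SVP moves the barrier, counted from the complex of the two partners, by 0.2 kcal/mol, which counts as about the same.

With another functional and another basis set, the same geometries carry a barrier of 19.4 kcal/mol in electronic energy above the complex of the two partners at M06-2X/6-311+G(d,p)//B3LYP-D3(BJ)/def2-SVP in the gas phase. For the whole step we have a -69.1 kcal/mol reaction energy in electronic energy between the minima at the two ends of the path at M06-2X/6-311+G(d,p)//B3LYP-D3(BJ)/def2-SVP in the gas phase. In electronic energy in the gas phase, the change from B3LYP-D3(BJ)/def2-SVP to M06-2X/6-311+G(d,p)//B3LYP-D3(BJ)/def2-SVP raises the barrier, counted from the complex of the two partners, by 1.7 kcal/mol.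

With another functional and the basis set of the optimisation, the calculation arrives at a barrier of 16.9 kcal/mol in electronic energy above the complex of the two partners at PBE0-D3(BJ)/def2-SVP//B3LYP-D3(BJ)/def2-SVP in the gas phase. Next to it goes a -79.2 kcal/mol reaction energy in electronic energy between the minima at the two ends of the path at PBE0-D3(BJ)/def2-SVP//B3LYP-D3(BJ)/def2-SVP in the gas phase. In electronic energy in the gas phase, the change from B3LYP-D3(BJ)/def2-SVP to PBE0-D3(BJ)/def2-SVP//B3LYP-D3(BJ)/def2-SVP moves the barrier, counted from the complex of the two partners, by 0.9 kcal/mol, which counts as about the same.

The last name on the board, on those geometries, yields a barrier of 20.8 kcal/mol in electronic energy above the complex of the two partners at ωB97X-D/def2-TZVP//B3LYP-D3(BJ)/def2-SVP in the gas phase. The step as a whole carries a -74.5 kcal/mol reaction energy in electronic energy between the minima at the two ends of the path at ωB97X-D/def2-TZVP//B3LYP-D3(BJ)/def2-SVP in the gas phase. In electronic energy in the gas phase, the change from B3LYP-D3(BJ)/def2-SVP to ωB97X-D/def2-TZVP//B3LYP-D3(BJ)/def2-SVP raises the barrier, counted from the complex of the two partners, by 3.1 kcal/mol.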